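Put yourself where the forecaster stood. It was given the structures, the bonds that change, the level and the medium, and it saw no number of the calculation. Here is the step it was shown: `C[N:9]1[C:1](=[O:8])[C:4](=O)[C:5](Cl)=[C:7]1C1CCCC1>>C/[N:9]=[C:7](\C1CCCC1)[C:5](Cl)=[C:4]=O.[C-:1]#[O+:8]`. The step drawn here, read from left to right, is a loss of carbon monoxide from a pyrrole-2,3-dione to an imidoylketene.

What can you read off the drawing? The ring has five atoms and holds two adjacent carbonyl groups. N9 carries a methyl group, C5 carries chlorine, and C7 carries a cyclopentyl group. Two bonds break, N9-C1 and C1-C4, and both end at C1, so C1 leaves with O8 as carbon monoxide. In the open product N9-C7 rises to a double bond, C4-C5 rises to a double bond, and C5-C7 drops to a single bond, while in the carbon monoxide C1-O8 rises to a triple bond.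

So how would you reason forward from here? The forecaster reasoned that C1-C4 would be weakened by the two carbonyl carbons it joined, and it expected that bond to stretch furthest. The forecaster thought of N9-C1 as an amide link reinforced by the nitrogen lone pair, and it expected that bond to stay much shorter at the transition state. The forecaster pictured one bond well broken and the other partly stretched, and it concluded that the geometry would be intermediate, with a central transition state. The forecaster reasoned that the step traded a ring with two adjacent carbonyls for carbon monoxide and an open ketene, and it inferred its barrier from that trade.

Now to the calculation. Here the level is ωB97M-V/def2-TZVP//B3LYP-D3(BJ)/def2-SVP in the gas phase, energies are told in electronic energy and a barrier is measured from the minimum at the reactant end of the path, save where something else is named. What does the path look like? The path has a single stage, and the saddle point carries a single imaginary frequency of 210i cm-1.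

What does the step cost? The calculation finds a reaction energy of 36.6 kcal/mol at ωB97M-V/def2-TZVP//B3LYP-D3(BJ)/def2-SVP in the gas phase, in electronic energy, between the minima at the two ends of the path. And the saddle point? Its height comes out as a barrier of 50.2 kcal/mol at ωB97M-V/def2-TZVP//B3LYP-D3(BJ)/def2-SVP in the gas phase, in electronic energy, above the minimum at the reactant end of the path. The blind forecast of 35.0 kcal/mol for the barrier in electronic energy above the minimum at the reactant end of the path at ωB97M-V/def2-TZVP//B3LYP-D3(BJ)/def2-SVP in the gas phase was 15.2 kcal/mol too low.

Next, the geometry, one bond at a time. Take the bond to nitrogen: the optimised structures have N9-C1 measuring 1.39 Å at the reactant end of the path, and then N9-C1 measuring 2.16 Å at the transition state. The forecast of 1.72 Å for N9-C1 was 0.44 Å too short. The other breaking bond shows C1-C4 measuring 1.57 Å at the reactant end of the path, and then C1-C4 measuring 2.38 Å at the transition state. The forecast of 2.15 Å for C1-C4 was 0.23 Å too short. How is the motion across the saddle point shared? Of the stretching of the two breaking bonds in the imaginary mode, N9-C1 makes up 42%.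

Charges and bond orders come next: charges are IAO charges and bond orders are Wiberg bond orders in the IAO basis, at B3LYP-D3(BJ)/def2-SVP. At the leaving carbon you find C1 with a charge of 0.38 e at the reactant end of the path, and then C1 with a charge of 0.16 e at the transition state. At its ring neighbour you find C4 with a charge of 0.30 e at the reactant end of the path, and then C4 with a charge of 0.44 e at the transition state.

How far have the bonds come at the saddle point? The two breaking bonds appear as N9-C1 with a bond order of 0.27 and C1-C4 with a bond order of 0.18. Around them stand N9-C7 with a bond order of 1.72, C4-C5 with a bond order of 1.51 and C5-C7 with a bond order of 1.10. The leaving carbon monoxide unit has C1-O8 with a bond order of 2.35. N9-C1 stands at 77% of its change in bond order, and C1-C4 stands at 80% of its change in bond order. On average the two breaking bonds stand at 78% of their change in bond order, with a synchronicity of 0.98 at the transition state. The blind forecast that the transition state would be central does not hold: this is a late transition state.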